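What path does the step `O=[S:2]1(=O)[CH2:9][CH:7]=[CH:1][C:10](c2ccccc2F)=[CH:6][CH2:4]1>>O=[S:2]=O.Fc1ccccc1/[C:10](=[CH:1]/[CH:7]=[CH2:9])[CH:6]=[CH2:4]` take, and how high is its barrier?

The reactant is a seven-membered ring of one sulfur atom and six carbon atoms, and the sulfur bears two oxygen atoms. This sulfur, S2, is bonded to the methylene carbons C4 and C9. C4 is joined to C6, and C6 is doubly bonded to C10, which bears the fluorophenyl group. C9 is joined to C7, C7 is doubly bonded to C1, and C1 is joined to C10, so the two ring double bonds are conjugated through C1-C10. The bonds that break are C9-S2 and C4-S2. As drawn, C9-C7, C1-C10 and C6-C4 each rises to a double bond, and C7-C1 and C10-C6 each drops to a single bond.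

The step drawn here, read from left to right, is a cheletropic loss of sulfur dioxide from a 2,7-dihydrothiepine 1,1-dioxide to a hexa-1,3,5-triene whose middle double bond is cis along the chain.

From these structures the forecaster expected sulfur dioxide to leave in a single stage, with both carbon-sulfur bonds lengthening and no intermediate on the way. The forecaster expected C4-S2 to change before C9-S2. It reasoned that the allylic unit growing at C4, C6 and C10 should spread into the fluorinated ring, while the unit at C9, C7 and C1 should have no such extra help. The forecaster pictured the transition state as central, since the pi bonds forming at C4 and C9 would repay part of the bond breaking while sulfur dioxide would still be attached. The height of the barrier was expected to come from the two carbon-sulfur bonds, which would have to break in large part before the triene brought any gain.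

Along the path, barriers are counted from the minimum at the reactant end of the path; unless something else is named they are given in electronic energy, in the gas phase, at B3LYP-D3(BJ)/def2-SVP. Throughout, bond orders are Wiberg bond orders in the IAO basis and charges are IAO charges.

On the climb, the atoms to watch are S2, C4 and C9: at 24% of the stretch of the path in which the bonds change the electronic energy at B3LYP-D3(BJ)/def2-SVP in the gas phase is 13.9 kcal/mol above the minimum at the reactant end of the path, with C9-S2 at 1.95 Å (bond order 0.63), C4-S2 at 2.21 Å (0.47).

Where does the transition state lie? The transition state comes at 51% of the stretch of the path in which the bonds change. The blind forecast that the transition state would be central does not hold: judged by how far the bond changes have come at the transition state, 67% on average (under 40% early, over 60% late), the transition state is late; the per cent of the stretch says where it lies on the way, which is another measure.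

How do C4-S2 and C9-S2 stand to each other at the transition state? At the transition state, C9-S2 is less advanced than C4-S2. C4-S2 reaches half of its change at 33% of the stretch of the path in which the bonds change, and C9-S2 reaches half of its change at 46% of that stretch. On the sequence: the blind forecast that C4-S2 would change before C9-S2 along the path has the numbers leaning in its favour: they put C4-S2 ahead, though not by enough on every measure for a firm call. As for the profile, the forecast that the path would run in one stage holds: the path has a single stage.

The climb to this transition state comes out as a barrier of 37.7 kcal/mol in electronic energy above the minimum at the reactant end of the path at ωB97M-V/def2-TZVP//B3LYP-D3(BJ)/def2-SVP in the gas phase, and as a barrier of 20.6 kcal/mol in electronic energy above the minimum at the reactant end of the path at B3LYP-D3(BJ)/def2-SVP in the gas phase. The blind forecast of 31.0 kcal/mol for the barrier in electronic energy above the minimum at the reactant end of the path at B3LYP-D3(BJ)/def2-SVP in the gas phase came out 10.4 kcal/mol too high.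

For C9-S2 and C4-S2 the path goes on: at 100% of the stretch of the path in which the bonds change the electronic energy at B3LYP-D3(BJ)/def2-SVP in the gas phase is 16.9 kcal/mol above the minimum at the reactant end of the path, with C9-S2 at 2.71 Å (bond order 0.09), C4-S2 at 2.95 Å (0.03).

The point at 100% of that stretch is not the path's end: its energy stands 2.4 kcal/mol above the minimum at the product end of the path. The calculation gives a reaction energy of 14.5 kcal/mol in electronic energy between the minima at the two ends of the path at B3LYP-D3(BJ)/def2-SVP in the gas phase. On the same geometries the more reliable ωB97M-V/def2-TZVP gives this step a reaction energy of +24.8 kcal/mol.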